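You start from the groups that sit on the reacting atoms in this reaction: `C=[CH:7][N:5](C)O.N[CH:2]=[CH2:4]>>C=[CH:7][C@@H:2](N)[CH2:4][N:5](C)O`. Sorted by what happens to the bonds, this step stands with steps that start from two molecules, from a public data set, recomputed alike, in which likewise a carbon-carbon bond forms, a carbon-nitrogen bond forms, a carbon-nitrogen bond breaks and a carbon-carbon double bond becomes a single bond. The sorting looks at the changing bonds and at which of them share an atom, at nothing beyond in the molecules; the members hold up to 10 non-hydrogen atoms. What is the molecule on the left? It is a nitrogen compound: N5 bears a methyl group, a hydroxyl group and a vinyl group, and it is bonded to that vinyl group through C7, the inner carbon, which bears one hydrogen and a double bond to a methylene end. What is its partner? It is vinylamine: C2 bears the amino group and one hydrogen, and its double bond runs to C4, a methylene end. Which atom pairs with which? The amino-bearing C2 takes C7 and the methylene end C4 takes N5: C7-C2 forms and N5-C4 forms. N5-C7 breaks, and C2-C4 drops to a single bond. At the saddle point the reacting atoms C7, C2, C4 and N5 form a ring of four atoms. What is new in the product? C2 is now a stereocentre that bears the vinyl group, the amino group, a hydrogen and C4, and C4 is a methylene carbon between C2 and N5. Electronic energies in the gas phase, barriers from the separated molecules; both levels on geometries from B3LYP-D3(BJ)/def2-SVP. This step's barrier reads 63.0 kcal/mol at M06-2X/def2-TZVP and 64.0 kcal/mol at ωB97M-V/def2-TZVP, a move by +1.0 kcal/mol. Of its class 217 steps are computed alike: for them that move has a median of -0.9 kcal/mol, and eight of ten lie between -2.0 kcal/mol and +0.2 kcal/mol: this step lies over the upper end of that span. The class moves by -0.9 kcal/mol in the median, by less than its allowance; on a single step the median may help or not; what carries over to a next step computed alike is the barrier at M06-2X/def2-TZVP plus the class's median, with an allowance of 1.1 kcal/mol, as an estimate of the barrier at ωB97M-V/def2-TZVP: in the class itself that held for eight of ten or more of the steps. This step's own barriers, 63.0 kcal/mol at M06-2X/def2-TZVP and 64.0 kcal/mol at ωB97M-V/def2-TZVP, differ by 1.0 kcal/mol; once the median is added the distance is 1.9 kcal/mol (the sum: 62.1 kcal/mol): outside the allowance; on this step the median added makes the miss larger, not smaller. The 217 steps counted include this step.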